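In `CC(=O)c1ccc(S[C:9]([O:2][CH2:3][CH:6]=[CH2:5])=[S:7])cc1>>CC(=O)c1ccc(S[C:9](=[O:2])[S:7][CH2:5][CH:6]=[CH2:3])cc1`, which bonds have to be made and broken? S7-C5 has to be made, and O2-C3 has to be broken. The step drawn here, read from left to right, is a [3,3] rearrangement of an O-allylic thiono compound to the S-allylic thiolo compound, drawn as one step.

What is the molecule on the left? Its centre is C9, a carbon with three neighbours: S7 by a double bond, O2 by a single bond, and an unlabelled sulfur by a single bond. That unlabelled sulfur carries a benzene ring, and the ring bears an acetyl group para to the sulfur. O2 carries the allyl chain. C3 is the methylene bonded to O2, C6 is the carbon in the middle with one hydrogen, and C5 is the terminal methylene, joined to C6 by a double bond. Neither C3 nor C5 carries any substituent beyond its two hydrogens.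

And the molecule on the right? You now have a carbonyl carbon flanked by two sulfur atoms. One of these is the sulfur with the aryl ring, and the other is S7, which carries the allyl chain. Which end of the chain is bonded to S7? The end labelled C5, through the new bond S7-C5, and C3 is now the terminal methylene. What happens to the other bonds as you read across the drawing? C9-O2 rises to a double bond, and S7-C9 drops to a single bond. In the chain, C6-C5 drops to a single bond, and C3-C6 rises to a double bond.

A reaction energy is the difference between the reactant and the product, each at its lowest located minimum; electronic energies in the gas phase are used throughout; the geometries come from B3LYP-D3(BJ)/def2-SVP and stay the same at both levels. For this step the calculation gives a reaction energy of -12.5 kcal/mol at B3LYP-D3(BJ)/def2-SVP and of -14.9 kcal/mol at B3LYP-D3(BJ)/def2-TZVP; that is a shift of -2.4 kcal/mol. Within the class, over 367 counted steps, shifts run from -2.7 kcal/mol to -1.8 kcal/mol in eight cases of ten, with a median of -2.3 kcal/mol; this step, one of those counted, lies inside that span. Given a further step of the class, the reaction energy at B3LYP-D3(BJ)/def2-TZVP is estimated as the one at B3LYP-D3(BJ)/def2-SVP less 2.3 kcal/mol, allowing 0.5 kcal/mol, that span's farthest reach from its median; that margin is on the change of level alone. This step by the rule: -12.5 kcal/mol less 2.3 kcal/mol comes to -14.8 kcal/mol; at B3LYP-D3(BJ)/def2-TZVP the calculation gives -14.9 kcal/mol; the two values lie 0.1 kcal/mol apart, inside the margin; the rule aside, 2.4 kcal/mol separates the value at B3LYP-D3(BJ)/def2-SVP from the value at B3LYP-D3(BJ)/def2-TZVP.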